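The question: what barrier does the step `C=[C:5](O)[O:7][CH:6]=[CH2:4]>>C=[C:5](O)[CH2:4][CH:6]=[O:7]` have in two kinds of calculation, where does that step stand among its class, and what allowance goes with a next step of that class? A class here gathers steps in which the same bonds change; in this step a carbon-carbon bond forms, a carbon-oxygen bond breaks, a carbon-oxygen single bond becomes a double bond and a carbon-carbon double bond becomes a single bond; its fellow members are steps that start from one molecule, from a public data set, recomputed here. Membership goes by the changing bonds and by which of them share an atom, not by what else the molecule bears; the largest member has 10 non-hydrogen atoms.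

C5 carries a hydroxyl group and a double bond to a methylene carbon without a label, and its third neighbour is the ether oxygen O7. On the other side of O7 stands C6, which bears one hydrogen and a double bond to C4, a methylene end with two hydrogens. The reactant is an open chain with no ring and with two carbon-carbon double bonds, one on each side of O7. In the step, C5-O7 breaks and C5-C4 forms. C6-O7 rises to a double bond and C6-C4 drops to a single bond. All four of these bonds lie among the same four atoms, and C5, O7, C6 and C4 form a ring of four atoms at the saddle point. In the product, C5 bears C4 where it bore O7, and C4 is a methylene group linking C5 to C6. C6 is now an aldehyde carbon, and O7 is a carbonyl oxygen bonded to C6 alone.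

Both barriers are electronic energies in the gas phase, counted from the minimum at the reactant end of the path, on geometries from B3LYP-D3(BJ)/def2-SVP. This step's barrier is 72.5 kcal/mol at B3LYP/def2-SVP and 72.0 kcal/mol at B3LYP-D3(BJ)/def2-SVP: it moves by -0.5 kcal/mol. The class's own record, 82 steps computed alike: a median move of -0.6 kcal/mol, eight of ten from -1.8 kcal/mol to -0.1 kcal/mol: this step lies inside that span. A median move of -0.6 kcal/mol is less than the scatter around it: the allowance counts for more than the median; for a next step computed alike expect the barrier at B3LYP-D3(BJ)/def2-SVP within 1.2 kcal/mol of its barrier at B3LYP/def2-SVP plus the class's median: in the class itself that held for eight of ten or more of the steps. Left as it stands, this step's 72.5 kcal/mol at B3LYP/def2-SVP lies 0.5 kcal/mol from its barrier at B3LYP-D3(BJ)/def2-SVP; with the median added the sum reads 71.9 kcal/mol and misses by 0.1 kcal/mol: within the allowance. The 82 steps counted include this step.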